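The forecaster thought of two questions on seeing the structures: how closely would the ends of the two molecules have to approach, and how costly would the joining be? The step as drawn is `C=C[N:5]=[N+:4]=[N-:3].CCOC(=O)[CH:2]=[C:9](C)C>>C=C[N:5]1[N:4]=[N:3][C:9](C)(C)[C@H:2]1C(=O)OCC`. The step drawn here, read from left to right, is a 1,3-dipolar cycloaddition of an azide to an alkene. Partner A is `C=C[N:5]=[N+:4]=[N-:3]`, which bears N3, N4 and N5, and partner B is `CCOC(=O)[CH:2]=[C:9](C)C`, which bears C2 and C9. N5 carries the vinyl group, N3 is the free end of the nitrogen chain, and N4 stands between them. C2 carries the ester group, and C9 carries two methyl groups. Two new bonds form, N5-C2 and N3-C9. C2-C9 drops to a single bond, and N5-N4 drops to a single bond as well. The product is a five-membered ring that holds N5, N4, N3, C9 and C2.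

The forecaster reasoned that the ester group on C2 would polarize the alkene and leave C9 as the electron-poor end. It mistakenly reasoned that the terminal nitrogen N3 would carry the largest share of the donor character of the azide, whose nucleophilic end is in fact the substituted nitrogen N5. On the forecaster's premise, N3-C9 should be the more advanced bond at the transition state, while N5-C2 should stay back. The two methyl groups on C9 should obstruct the approach and keep N3-C9 from getting very short. The forecaster judged that the supposed electronic match would still favour this bond. The forecaster guessed a length for each forming bond, with N3-C9 the shorter of the two.

The forecaster reasoned that this addition would be costly because the azide would have to bend and both partners would lose conjugation. The ester group should help by lowering the acceptor level of the alkene, and the vinyl group should extend the conjugation of the dipole. The two methyl groups and the vinyl conjugation lost on bending should push the cost back up. The forecaster weighed these terms against one another and guessed a barrier. Both forming bonds should remain long against their final lengths, and the ring should be open still at the transition state. The forecaster concluded that the transition state would lie early on the path.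

The calculation takes up these questions in turn. The path has a single stage. The closed ring has N3-C9 measuring 1.49 Å at the product end of the path and N5-C2 measuring 1.45 Å. The optimised saddle point has N3-C9 measuring 2.04 Å at the transition state. The forecast of 2.15 Å for N3-C9 came out 0.11 Å too long, which counts as a hit. At the other end of the nitrogen chain stands N5-C2 measuring 2.16 Å. The forecast of 2.40 Å for N5-C2 came out 0.24 Å too long.

The energies come next. For these, the level is ωB97M-V/def2-TZVP//B3LYP-D3(BJ)/def2-SVP in the gas phase, the energies are given in enthalpy and a barrier is counted from the separated molecules, unless something else is named. The climb to the saddle point comes out as a barrier of 22.1 kcal/mol in enthalpy above the separated molecules at ωB97M-V/def2-TZVP//B3LYP-D3(BJ)/def2-SVP in the gas phase. The blind forecast of 24.0 kcal/mol for the barrier in enthalpy above the separated molecules at ωB97M-V/def2-TZVP//B3LYP-D3(BJ)/def2-SVP in the gas phase came out 1.9 kcal/mol too high, which counts as a hit. The step as a whole has a reaction energy that comes to -29.2 kcal/mol in enthalpy between the separate, relaxed molecules of the two sides at ωB97M-V/def2-TZVP//B3LYP-D3(BJ)/def2-SVP in the gas phase.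

What of the frontier orbitals of the two separate molecules? Partner A has the HOMO of partner A at -6.6 eV at B3LYP-D3(BJ)/def2-SVP and the LUMO of partner A at -1.1 eV at B3LYP-D3(BJ)/def2-SVP. Partner B has the HOMO of partner B at -7.1 eV at B3LYP-D3(BJ)/def2-SVP and the LUMO of partner B at -1.1 eV at B3LYP-D3(BJ)/def2-SVP. Across the pair, the gap from the HOMO of partner B to the LUMO of partner A at B3LYP-D3(BJ)/def2-SVP, 6.0 eV, is larger than the gap from the HOMO of partner A to the LUMO of partner B at B3LYP-D3(BJ)/def2-SVP, 5.5 eV.

How much charge passes between the molecules, and how far have the bonds come? Bond orders are Wiberg bond orders in the IAO basis and charges are IAO charges, at B3LYP-D3(BJ)/def2-SVP. In the calculation, partner A has taken up 0.06 e of charge at the transition state, and partner B has given up 0.06 e of charge at the transition state. The saddle point shows a bond order of 0.41 for N3-C9 at the transition state and a bond order of 0.32 for N5-C2. The bonds already present in the two molecules stand at a bond order of 1.40 for C2-C9, a bond order of 1.38 for N5-N4 and a bond order of 2.06 for N4-N3. Counted in bond order, N3-C9 has covered 43% of the way to its product bond order, and N5-C2 has covered 33% of the way to its product bond order. On average the two forming bonds stand at 38% of their change in bond order. As to the place of the saddle point on the path, the blind forecast that the transition state would be early holds: the transition state is early.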